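`CC(=O)C(C)(C)[C:2]#[CH:4].C[S:7][OH:1]>>CC(=O)C(C)(C)[C:2](=[CH2:4])[S@@:7](C)=[O:1]`

`CC(C)(c1cccc(Cl)c1)[C:2]#[CH:4].C[S:7][OH:1]>>CC(C)(c1cccc(Cl)c1)[C:2](=[CH2:4])[S@@:7](C)=[O:1]`

As drawn, from left to right, either reaction is a syn addition of a sulfenic acid to an alkyne over five centres, giving the vinyl sulfoxide.

The sulfenic acid and the reacting end of the alkyne are the same in both reactions. The acid has a methyl group on S7, O1 on S7, and H1 on O1. The alkyne is terminal: C4 carries a hydrogen of its own, and C2 is bonded to a quaternary carbon that has no label. In the acetyl member and in the 3-chlorophenyl member alike, that carbon holds two methyl groups.

Two bonds form, C4-H1 and C2-S7, and one breaks, O1-H1. C4-C2 starts as a triple bond and is drawn as a double bond in the product. O1 stays bonded to S7 throughout, and O1-S7 goes from a single bond to a double bond as drawn.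

The one group that differs is the fourth substituent on the quaternary carbon. In the acetyl member it is the acetyl group, joined through its carbonyl carbon. In the 3-chlorophenyl member it is a six-membered aromatic ring, joined through a ring carbon, with chlorine at the meta position. This group sits on no reacting atom and next to none: the quaternary carbon stands between it and C2.

In each product, C2 bears S7 and the quaternary carbon with its group unchanged. S7 is now a sulfoxide sulfur carrying its methyl group and O1. C4 ends as a terminal methylene carrying the former H1 and its own hydrogen.

One set of geometries, from the gas phase, serves both media; a barrier means, for both members, the height above the separated molecules; gaps of 1.0 kcal/mol or less are left uncalled; the kind of energy and the level stay the same throughout: electronic energy, at B3LYP-D3(BJ)/def2-SVP.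

In the gas phase the calculation gives 4.8 kcal/mol for the acetyl member and 3.2 kcal/mol for the 3-chlorophenyl member; between the two lies a gap of 1.6 kcal/mol, the 3-chlorophenyl member being the lower.

The acetyl member's barrier stands at 8.2 kcal/mol and the 3-chlorophenyl member's at 6.5 kcal/mol in a conductor-like polarizable continuum model of acetonitrile: the 3-chlorophenyl member has the lower barrier, by 1.7 kcal/mol.

With the change of medium the acetyl member's barrier moves by +3.4 kcal/mol and the 3-chlorophenyl member's by +3.3 kcal/mol; the 3-chlorophenyl member's barrier less the acetyl member's makes a gap of -1.6 kcal/mol before the change and of -1.7 kcal/mol after, a move of 0.1 kcal/mol.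

Among 274 counted pairs that 197 reactions of the class form, the same change of medium moves a barrier by 3.0 kcal/mol in the median and a pair's gap by 0.3 kcal/mol, sizes without sign; eight of ten gaps move by 0.8 kcal/mol or less; taken over the 119 pairs whose gap is called in the gas phase: the same order in the conductor-like model of acetonitrile in 99, the other order in none, too close to call in 20; this pair is one of those counted.

When a further pair of the class is taken up, the gap in the conductor-like model of acetonitrile is estimated as the gap in the gas phase, plus or minus 0.8 kcal/mol in eight cases of ten; a barrier by itself moves by 3.0 kcal/mol in the median, at least twice as far as a gap (0.3 kcal/mol); how true the continuum model is lies outside these numbers.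

For this pair the gap's move is 0.1 kcal/mol: within the 0.8 kcal/mol that covers eight cases of ten; the pair's order holds: the 3-chlorophenyl member has the lower barrier in the gas phase and in the conductor-like model of acetonitrile.

How often such an estimate holds was counted on some computed cases of the class; for further cases it may hold less often.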